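`[H]/N=[CH:7]\[N:1](C)[CH:2]=[C:9](O)O`

Two hydroxyl groups sit on C9, a methyl group sits on N1, and C7 carries a hydrogen and a doubly bonded imine nitrogen in the step `[H]/N=[CH:7]\[N:1](C)[CH:2]=[C:9](O)O>>[H]/N=[CH:7]\[C@H:2]1[C:9](O)(O)[N:1]1C`. This step is classed by the bonds that change in it: a carbon-carbon bond forms, a carbon-nitrogen bond forms, a carbon-nitrogen bond breaks and a carbon-carbon double bond becomes a single bond; the other members are steps that start from one molecule, taken from two public data sets and computed anew, that share this pattern. The sorting looks at the changing bonds and at which of them share an atom, at nothing beyond in the molecule; the members hold up to 10 non-hydrogen atoms. The reactant `[H]/N=[CH:7]\[N:1](C)[CH:2]=[C:9](O)O` is an open chain with no ring in it. N1 is a tertiary nitrogen, bonded to C7, to C2 and to its methyl carbon, and it bears no hydrogen. C2 bears one hydrogen and is joined to C9 by a double bond, which makes N1 a substituent on one end of an alkene whose other end holds the two hydroxyl groups. The imine nitrogen carries a hydrogen of its own. The step is an isomerisation: one molecule gives one molecule with the same atoms. The reacting atoms are N1, C2, C7 and C9, and at the saddle point they form a ring of four atoms. N1-C7 breaks and C2-C7 forms, which passes the imine carbon from nitrogen to carbon. N1-C9 forms, and C9-C2 drops to a single bond. The product `[H]/N=[CH:7]\[C@@H:2]1[N:1](C)[C:9]1(O)O` holds a new ring of three atoms, made of N1, C2 and C9, in which C2 is a stereocentre as drawn and bears the imine carbon C7. Counted from the minimum at the reactant end of the path: electronic energies, gas phase, geometries from B3LYP-D3(BJ)/def2-SVP throughout. Between B3LYP/def2-SVP and B3LYP-D3(BJ)/def2-SVP this step's barrier moves by -0.2 kcal/mol: from 83.5 kcal/mol to 83.3 kcal/mol. In its class, 182 steps computed alike, the same change comes to -0.7 kcal/mol in the median and to between -1.8 kcal/mol and +0.2 kcal/mol in eight of ten: this step lies inside that span. The allowance, 1.1 kcal/mol, is larger than the class's median move, -0.7 kcal/mol: on a next step of this class computed alike expect the barrier at B3LYP-D3(BJ)/def2-SVP within 1.1 kcal/mol of the barrier at B3LYP/def2-SVP with the median added, as in eight of ten or more of these steps; on a single step the median may bring the sum nearer or take it further off. Left as it stands, this step's 83.5 kcal/mol at B3LYP/def2-SVP lies 0.2 kcal/mol from its barrier at B3LYP-D3(BJ)/def2-SVP; once the median is added the distance is 0.5 kcal/mol (the sum: 82.8 kcal/mol): within the allowance; on this step the median added makes the miss larger, not smaller. The 182 steps counted include this step.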